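Two bonds have to be made in `CC[N+:1](=[CH2:9])[O-:3].C[C:5](C)=[CH:7]CC#N>>CC[N:1]1[CH2:9][C:5](C)(C)[C@@H:7](CC#N)[O:3]1`: C9-C5 and O3-C7. Which atoms are these? In `[CH2:9]=[N+:1]([O-:3])CC`, C9 is the methylene end, double-bonded to N1, and O3 is the oxygen on N1, drawn with the formal negative charge while N1 carries the formal positive one. In `C[C:5](C)=[CH:7]CC#N`, C5 is the alkene carbon that bears the two methyl groups, and C7 is the alkene carbon that bears one hydrogen and the cyanomethyl group. So C9 pairs with C5, and O3 pairs with C7. What happens to the two double bonds? C9-N1 drops to a single bond, and C5-C7 drops to a single bond. Now count the ring in `CC[N:1]1[CH2:9][C:5](C)(C)[C@@H:7](CC#N)[O:3]1`: N1, C9, C5, C7 and O3 make five atoms, and the formal charges are gone. The cyano group at the end of the side chain and the ethyl group on N1 are drawn alike on both sides. The step drawn here, read from left to right, is a 1,3-dipolar cycloaddition of a nitrone to an alkene. The transition state on this path is endo, with cyanomethyl as the reference group.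

Now walk along the path from the reactant end, and fix two conventions for what comes. Unless the sentence names something else, read every energy as electronic energy at B3LYP-D3(BJ)/def2-SVP in the gas phase and every barrier as measured from the complex of the two partners. In the same way, by bond order is meant the Wiberg bond order in the IAO basis. Keep your eye on two pairs of atoms, C9 with C5 and O3 with C7. 4% into the stretch of the path in which the bonds change, the electronic energy at B3LYP-D3(BJ)/def2-SVP in the gas phase stands at 8.8 kcal/mol above the complex of the two partners; C9-C5 is 2.70 Å long (bond order 0.06), O3-C7 is 2.51 Å long (0.06). Where does the transition state lie? 47% of the stretch of the path in which the bonds change lies before the transition state. How should you class that position? At the transition state the two forming bonds stand, on average, at 39% of their change in bond order; under 40% counts as early and over 60% as late, so it is early; the per cent of the stretch measures something else, the place on the way. How high is the transition state? The calculation gives a barrier that comes to 18.7 kcal/mol in electronic energy above the complex of the two partners at B3LYP-D3(BJ)/def2-SVP in the gas phase. Beside it stands a barrier that comes to 21.7 kcal/mol in electronic energy above the complex of the two partners at ωB97M-V/def2-TZVP//B3LYP-D3(BJ)/def2-SVP in the gas phase. Along the path the bonds change in one stage. Now return to C9-C5 and O3-C7 at the close of the stretch. 100% into the stretch of the path in which the bonds change, the electronic energy at B3LYP-D3(BJ)/def2-SVP in the gas phase stands at 13.3 kcal/mol below the complex of the two partners; C9-C5 is 1.58 Å long (bond order 0.94), O3-C7 is 1.53 Å long (0.89). The point at 100% of that stretch is not the path's end: its energy stands 9.2 kcal/mol above the minimum at the product end of the path. The step has a reaction energy that comes to -22.5 kcal/mol in electronic energy between the minima at the two ends of the path at B3LYP-D3(BJ)/def2-SVP in the gas phase.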